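The bonds to be made in `N#C/[CH:9]=[CH:4]/[CH:2]=[CH2:7].C[C:3](c1ncco1)=[S:5]>>C[C@:3]1(c2ncco2)[CH2:7][CH:2]=[CH:4][C@H:9](C#N)[S:5]1` are C7-C3 and C9-S5. C3 carries a methyl group and an oxazole ring, C9 carries the cyano group, and C7 is the methylene end of the chain C7, C2, C4, C9. Nothing has to break outright: C3-S5 drops to a single bond, C7-C2 and C4-C9 each drop to a single bond, and C2-C4 rises to a double bond. C7 is joined to C3 and C9 to S5, so a ring closes that holds S5, C3, C7, C2, C4 and C9. As drawn, from left to right, this step is a hetero-Diels-Alder reaction of a diene with a thiocarbonyl compound. The transition state is exo, and its reacting atoms form a ring of six atoms.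

How high is the barrier at that saddle point? From which starting point is it counted, how far does the answer move with that choice, and what happens to it at other levels on the same structures and in continuum solvents?

One convention has to come first: energies are given in electronic energy at ωB97M-V/def2-TZVP//B3LYP-D3(BJ)/def2-SVP in the gas phase and a barrier is counted from the separated molecules, unless something else is named. On that footing the step has a barrier that comes to 14.0 kcal/mol in electronic energy above the separated molecules at ωB97M-V/def2-TZVP//B3LYP-D3(BJ)/def2-SVP in the gas phase. The two partners also form a complex, a minimum at the reactant end of the path and a starting point of its own. The same saddle point carries a barrier that comes to 16.4 kcal/mol in electronic energy above the complex of the two partners at ωB97M-V/def2-TZVP//B3LYP-D3(BJ)/def2-SVP in the gas phase. The gap between the two starting points can also be read on the optimised structures' own level. Counted from the complex of the two partners the barrier in electronic energy at B3LYP-D3(BJ)/def2-SVP in the gas phase is 3.9 kcal/mol higher than counted from the separated molecules. One caution: in a basis of this size each partner borrows the other's basis functions once the two are close, which lowers the complex and the transition state by a few kcal/mol against the separated molecules (basis-set superposition).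

Now the level of theory, with the structures held fixed. One set of structures, the saddle point and the minima on both sides as optimised at B3LYP-D3(BJ)/def2-SVP, gives a barrier in electronic energy above the separated molecules in the gas phase of 8.7 kcal/mol at B3LYP-D3(BJ)/def2-SVP, 9.6 kcal/mol at B3LYP-D3(BJ)/6-31G(d), 11.3 kcal/mol at M06-2X/6-31G(d), 9.7 kcal/mol at PBE0-D3(BJ)/def2-TZVP and 14.0 kcal/mol at ωB97M-V/def2-TZVP. Taking these in turn, set against B3LYP-D3(BJ)/def2-SVP, B3LYP-D3(BJ)/6-31G(d)//B3LYP-D3(BJ)/def2-SVP moves the barrier, counted from the separated molecules, by 0.9 kcal/mol: the two values count as about the same; both barriers are in electronic energy in the gas phase. Next, with another functional, set against B3LYP-D3(BJ)/def2-SVP, M06-2X/6-31G(d)//B3LYP-D3(BJ)/def2-SVP raises the barrier, counted from the separated molecules, by 2.6 kcal/mol; both barriers are in electronic energy in the gas phase. Finally, set against B3LYP-D3(BJ)/def2-SVP, PBE0-D3(BJ)/def2-TZVP//B3LYP-D3(BJ)/def2-SVP moves the barrier, counted from the separated molecules, by 1.0 kcal/mol: the two values count as about the same; both barriers are in electronic energy in the gas phase.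

Last come the continuum solvents. Two models of one solvent come first: the barrier, counted from the separated molecules, rises by 1.1 kcal/mol on the way from the gas phase into a conductor-like polarizable continuum model of acetonitrile, at B3LYP-D3(BJ)/def2-SVP, in electronic energy, and the barrier, counted from the separated molecules, rises by 1.4 kcal/mol on the way from the gas phase into the SMD (solvation model based on density) continuum model of acetonitrile, at B3LYP-D3(BJ)/def2-SVP, in electronic energy. The second solvent has the same pair of models: the barrier, counted from the separated molecules, moves by 0.6 kcal/mol on the way from the gas phase into a conductor-like polarizable continuum model of toluene, at B3LYP-D3(BJ)/def2-SVP, in electronic energy: the two values count as about the same, and the barrier, counted from the separated molecules, rises by 1.7 kcal/mol on the way from the gas phase into the SMD (solvation model based on density) continuum model of toluene, at B3LYP-D3(BJ)/def2-SVP, in electronic energy.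

Where does the step lead? The path ends with a reaction energy of -20.7 kcal/mol in electronic energy between the minima at the two ends of the path at B3LYP-D3(BJ)/def2-SVP in the gas phase. The step has a reaction energy of -28.3 kcal/mol in electronic energy between the minima at the two ends of the path at ωB97M-V/def2-TZVP//B3LYP-D3(BJ)/def2-SVP in the gas phase.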